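How far along its path does the saddle point of this step lie, and how does that stand among steps of its own kind?

Let us take it slowly and start at the reactant end of the path, where no bond has started to change and both molecules are as drawn on the left of this scheme: `COc1ccc([C:6]#[N+:4][S-:9])cc1.[CH:5]#[CH:3]>>COc1ccc(-[c:6]2[n:4][s:9][cH:3][cH:5]2)cc1`.

As drawn, from left to right, this step is a 1,3-dipolar cycloaddition of a nitrile sulfide to an alkyne.

Take the molecule that carries the benzene ring. A methoxy group stands on one ring carbon, and on the ring carbon para to it stands C6. C6 has two neighbours: that ring carbon and N4, to which it is joined by a triple bond as drawn. N4 goes on to S9, and S9 ends the chain with nothing else on it. The formal charges are drawn as plus on N4 and minus on S9. The reacting chain is therefore three atoms long, C6, N4 and S9, with the methoxy-bearing benzene ring on C6 and no group on N4 or S9.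

The other molecule is as plain as an alkyne can be. C5 and C3 are joined by a triple bond, and each bears one hydrogen and nothing else. As drawn, the two carbons are alike, and only their labels tell them apart.

Now look at the right side. The product holds a five-membered ring made of one nitrogen, one sulfur and three carbons. Go round it from C6 and you pass N4, S9, C3 and C5, and then you are back at C6.

Two bonds are new. C6-C5 forms, joining the carbon that bears the benzene ring to one alkyne carbon. S9-C3 forms, joining the sulfur end of the chain to the other alkyne carbon. Nothing breaks in this step as drawn. C6-N4 and C5-C3, triple on the left, stay in the product as ring bonds, and their bond order goes down. The groups stay where they were: the methoxy-bearing benzene ring on C6, and one hydrogen each on C3 and C5.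

Energies are electronic, at B3LYP-D3(BJ)/def2-SVP in the gas phase, counted from the complex of the two partners; how far a bond has come means the share made of its change in Wiberg bond order between the path's two ends. 13.1 kcal/mol up to the saddle point, -75.1 kcal/mol from end to end of the path. The saddle point has C6-C5 at 2.27 Å (bond order 0.24) and S9-C3 at 2.75 Å (bond order 0.23). 19%: so far, on the mean, the two forming bonds have come at the saddle point; over 205 steps of the class, computed alike, the median is 18%, and the middle eight tenths run from 16% to 20%: this step lies at the upper edge of that span. These steps split at their median reaction energy, -75.4 kcal/mol: the more downhill half has its saddle points at a median of 17%, the other half at 19%: in this class the bonds have come less far at the saddle points of the more downhill steps; this step is of the less downhill half. Its class beside two others computed alike, in the order of their median reaction energies; each gives that median and the median of how far the bonds have come at the saddle points: this step's own class, 205 steps: -75.4 kcal/mol, 18%; 97 steps of the kind a transfer of two hydrogens from an amine borane to a carbonyl group: -15.3 kcal/mol, 38%; 152 steps of the kind a [1,5]-sigmatropic shift of a silyl group around a cyclopentadiene ring: +1.4 kcal/mol, 51%.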